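At the reactant end of the path stand two molecules, `[BH3-][NH2+]c1ccc(Br)cc1` and `CC(=O)CF`. With the reacting atoms labelled, the step as drawn is `Brc1ccc([NH2+:5][BH3-:8])cc1.C[C:7](CF)=[O:4]>>Brc1ccc([NH:5][BH2:8])cc1.C[C@@H:7](CF)[OH:4]`

The step drawn here, read from left to right, is a transfer of two hydrogens from an amine borane to a carbonyl group.

In the first molecule a benzene ring carries a bromine atom and, in the para position to it, the nitrogen N5. N5 bears a formal positive charge, holds H5 among its two hydrogens and is bonded to the boron B8. B8 bears a formal negative charge and holds H8 among its three hydrogens. In the second molecule the carbon C7 carries a methyl group and a fluoromethyl group and is doubly bonded to the oxygen O4.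

Comparing the two sides of the drawing shows which bonds are at stake. H5-N5 and B8-H8 break, while H5-O4 and H8-C7 form. H8 passes from boron to carbon, H5 passes from nitrogen to oxygen, and C7-O4 drops to a single bond. The bromine atom and the ring take part in none of the changes drawn, and the methyl and fluoromethyl groups stay on C7. On the right-hand side C7 carries four different groups, and the drawing gives it one configuration.

For the discussion of the path, unless something else is named, an energy here is an electronic energy at B3LYP-D3(BJ)/def2-SVP in the gas phase and a barrier is counted from the complex of the two partners. The bond orders are of Wiberg's kind, in the IAO basis.

The atoms to watch are H5 and H8, with the four bonds that involve them. In the calculation, 2% into the stretch of the path in which the bonds change, the electronic energy at B3LYP-D3(BJ)/def2-SVP in the gas phase stands at 7.0 kcal/mol above the complex of the two partners; H5-O4 is 1.68 Å long (bond order 0.10), H8-C7 is 1.97 Å long (0.07), H5-N5 is 1.04 Å long (0.79), B8-H8 is 1.22 Å long (0.89).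

Where does the transition state lie? The transition state comes at 30% of the stretch of the path in which the bonds change. The climb to it comes out as a 12.3 kcal/mol barrier at B3LYP-D3(BJ)/def2-SVP in the gas phase, in electronic energy, above the complex of the two partners, and as a 15.9 kcal/mol barrier at ωB97M-V/def2-TZVP//B3LYP-D3(BJ)/def2-SVP in the gas phase, in electronic energy, above the complex of the two partners.

How far have the four bonds come at that point? Early or late is judged here by the bond orders: on average the four forming and breaking bonds have come 36% of their way at the transition state (early under 40%, late over 60%), which makes it early; the place on the way, in per cent of the stretch, is a second measure.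

Which of them stand further along there? B8-H8 is further along than H5-N5 at the transition state, and H8-C7 is further along than H5-N5 at the transition state. H5-O4 and H5-N5 are about equally far along at the transition state.

Do the bonds change together or one after the other? Along the path H5-O4 and H5-N5 change together. H5-O4 is half changed at 35% of the stretch of the path in which the bonds change, and H5-N5 is half changed at 35% of that stretch. For the pair at H8, B8-H8 is half changed at 31% of that stretch, and H8-C7 is half changed at 31% of that stretch. The path has a single stage.

Turn now to H5-N5 and B8-H8 once more, with H5-O4 and H8-C7 beside them. 99% into the stretch of the path in which the bonds change, the electronic energy at B3LYP-D3(BJ)/def2-SVP in the gas phase stands at 9.5 kcal/mol below the complex of the two partners; H5-O4 is 0.97 Å long (bond order 0.82), H8-C7 is 1.11 Å long (0.88), H5-N5 is 2.03 Å long (0.05), B8-H8 is 2.01 Å long (0.05).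

At 99% of that stretch the path is not yet at its end: the energy there lies 7.2 kcal/mol above the minimum at the product end of the path. The calculation gives a reaction energy of -16.7 kcal/mol at B3LYP-D3(BJ)/def2-SVP in the gas phase, in electronic energy, between the minima at the two ends of the path.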